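`Oc1ccc(/[CH:2]=[CH:4]\[O:1][CH2:8][CH:6]=[CH2:9])cc1`

Notes to self on the allyl vinyl ether step. The ring of atoms in which the bonds change runs O1, C4, C2, C9, C6, C8 and back to O1: at the saddle point the reacting atoms form a ring of six atoms, and its shape is a chair. The reactant is `Oc1ccc(/[CH:2]=[CH:4]\[O:1][CH2:8][CH:6]=[CH2:9])cc1`, the product `Oc1ccc([C@@H:2]([CH2:9][CH:6]=[CH2:8])[CH:4]=[O:1])cc1`.

Reading the drawn structures: C2 carries the hydroxyphenyl ring and is double-bonded to C4, which is bonded to O1. O1 holds the allyl group through C8, and C9 is the terminal methylene end of that allyl group. C2-C9 forms. O1-C8 breaks. C4-O1 rises to a double bond, which gives the aldehyde. C8-C6 rises to a double bond. C2-C4 drops to a single bond, and C6-C9 drops to a single bond. One bond forms, one breaks, four change order. The allyl group ends up attached through its other end, and C2 becomes a stereocentre bearing the aryl ring, the aldehyde and the new allyl chain.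

The saddle point and the minima on both sides were optimised at B3LYP-D3(BJ)/def2-SVP; every other level is a single point on those geometries. Convention for everything below: barriers are counted from the reactant at its lowest located minimum; unless something else is named they are given in electronic energy, in the gas phase, at B3LYP-D3(BJ)/def2-SVP.

How high is the climb at the geometry's own level? The chair saddle point comes with a barrier of 24.7 kcal/mol in electronic energy above the reactant at its lowest located minimum at B3LYP-D3(BJ)/def2-SVP in the gas phase. For the step as a whole I note a -13.7 kcal/mol reaction energy in electronic energy between the separate, relaxed molecules of the two sides at B3LYP-D3(BJ)/def2-SVP in the gas phase.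

What does the other basis set with the same functional name give? On the same structures there is a barrier of 23.0 kcal/mol in electronic energy above the reactant at its lowest located minimum at B3LYP-D3(BJ)/6-31G(d)//B3LYP-D3(BJ)/def2-SVP in the gas phase. As for the shift, set against B3LYP-D3(BJ)/def2-SVP, B3LYP-D3(BJ)/6-31G(d)//B3LYP-D3(BJ)/def2-SVP lowers the barrier, counted from the reactant at its lowest located minimum, by 1.6 kcal/mol, both in electronic energy in the gas phase. The reaction side here is a -14.4 kcal/mol reaction energy in electronic energy between the separate, relaxed molecules of the two sides at B3LYP-D3(BJ)/6-31G(d)//B3LYP-D3(BJ)/def2-SVP in the gas phase.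

And with the other functional name? Here the single points yield a barrier of 28.1 kcal/mol in electronic energy above the reactant at its lowest located minimum at PBE0-D3(BJ)/def2-SVP//B3LYP-D3(BJ)/def2-SVP in the gas phase. The step as a whole has a -15.1 kcal/mol reaction energy in electronic energy between the separate, relaxed molecules of the two sides at PBE0-D3(BJ)/def2-SVP//B3LYP-D3(BJ)/def2-SVP in the gas phase. For the shift to keep in mind, set against B3LYP-D3(BJ)/def2-SVP, PBE0-D3(BJ)/def2-SVP//B3LYP-D3(BJ)/def2-SVP raises the barrier, counted from the reactant at its lowest located minimum, by 3.4 kcal/mol, both in electronic energy in the gas phase.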